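How high is the barrier to turning the two ring systems of this molecule against each other? The answer begins with the drawing: `Clc1c[cH:3][c:9](-[c:8]2[n:1]3c(nnc(N4CCCC4)[n:2]3)n[n:7]2)[c:5]([Cl:6])c1`. The moving part is the bond C8-C9, which joins a benzene ring to the five-membered ring of a fused bicycle. That five-membered ring shares N1 and a carbon with a six-membered ring, and the six-membered ring carries a pyrrolidine through its nitrogen. The benzene ring bears its second chlorine para to C9. The motion is a turn about the bond linking two aromatic rings, through the plane. Around C8-C9, N1 belongs to a fused ring, N7 is bare, C5 bears a chlorine and C3 bears a hydrogen. Both energies and geometries rest on OrbMol v2, a neural network potential. Going through the plane brings N1 past C3 and N7 past C5. A second flat form, N1 beside C5, was left out.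

The forecaster, given only the drawing, began with the neighbours of the moving bond. The benzene ring carried a single ortho chlorine, while the heteroaryl side offered only nitrogen lone pairs, with no hydrogen or substituent beside the bond. In the flat form the chlorine pressed against N7, and the forecaster judged that contact electrostatically unfavourable, though softened by the splayed outer angles of a five-membered ring. On the other edge, H3 was thought to lean toward N2 in a tight but mildly attractive contact that offset part of the cost. Flattening was also credited with gaining conjugation between the aryl ring and the electron-accepting bicycle, while the pyrrolidine was set aside as having almost no effect on this bond. The forecaster therefore settled on a twisted minimum, less twisted than an ortho-chloro biaryl built from two six-membered rings. The barrier through the plane was judged modest, set mainly by chlorine against N7 and eased by bending of the exocyclic angles.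

Barriers start from the starting minimum, in gas-phase electronic energy. The calculation yields a barrier of 2.6 kcal/mol. The path was traced from a single starting conformer. The end lies at 0.1 kcal/mol against the start, which counts as level. The geometry along the path comes in three readings: the ring twist, the contacts at the two edges, and the frame around the moving bond. In the starting form the twist of one ring against the other is about 50°, at the top of the barrier 0°, in the final form about 50°. The dihedral angle N1-C8-C9-C5 is 180° at the top of the barrier. Where N1 passes C3, the nearest approach is N2···H3 at 2.15 Å, and where N7 passes C5, N7···Cl6 closes to 2.91 Å at the top of the barrier. The angle N1-C8-C9 goes from 124° in the starting form to 126° at the top of the barrier and to 124° in the final form. C8-C9 stays at 1.47 Å throughout. The potential imitates ωB97M-V in def2-TZVPD. The forecast can now be set beside these figures, first for the energy and then for the geometry. On the barrier the forecaster named 3.0 kcal/mol, which is 0.4 kcal/mol too high. The guess for the twist at the start, 45°, lay about 5° too narrow.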